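`CO[CH2:5][C@@H:1](C)[O:6][CH:9]=[O:3]>>CO/[CH:5]=[CH:1]/C.[O:6]=[CH:9][OH:3]`

`C[C@H:1]([CH2:5]C#N)[O:6][CH:9]=[O:3]>>C/[CH:1]=[CH:5]/C#N.[O:6]=[CH:9][OH:3]`

As drawn, from left to right, either reaction is an ester pyrolysis (syn elimination of an acid from a carboxylic or carbonic ester).

In both the methoxymethyl member and the cyanomethyl member, the same formate ester reacts: C1 carries a methyl group and the ester oxygen O6, and O6 is joined to the formyl carbon C9, whose carbonyl oxygen is O3. In each, H5-O3 forms, and H5-C5 and C1-O6 break. C5-C1 rises to a double bond, O6-C9 rises to a double bond, and C9-O3 drops to a single bond. The reacting atoms form a ring of six atoms at the transition state. The one change is the group on C1: methoxymethyl in one member, cyanomethyl in the other. Its methylene carbon is C5, an atom that loses H5, so the methoxy group and the cyano group each stand on a reacting atom, next to C1. The products are formic acid and an alkene with its double bond between C1 and C5, bearing the methyl group on C1 and, on C5, the methoxy group or the cyano group.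

All barriers here come from one level, B3LYP-D3(BJ)/def2-SVP, in the gas phase; the geometries come from B3LYP-D3(BJ)/def2-SVP for both kinds of energy, the harmonic frequencies from the same level; no lower barrier is named where the two lie within 1.0 kcal/mol; a barrier means, for both members, the height above the reactant at its lowest located minimum; the free energies are for 298.15 K, each molecule taken as an ideal gas at 1 atm. In electronic energy, the methoxymethyl member has a barrier of 47.4 kcal/mol and the cyanomethyl member one of 41.8 kcal/mol, a gap of 5.6 kcal/mol with the cyanomethyl member as the lower. The methoxymethyl member comes to a barrier of 42.3 kcal/mol in free energy, the cyanomethyl member to one of 37.4 kcal/mol: the two lie 4.9 kcal/mol apart, and the cyanomethyl member has the lower barrier. From electronic energy to free energy the methoxymethyl member's barrier moves by -5.1 kcal/mol and the cyanomethyl member's by -4.4 kcal/mol; the cyanomethyl member's barrier less the methoxymethyl member's makes a gap of -5.6 kcal/mol before the change and of -4.9 kcal/mol after, a move of 0.7 kcal/mol. Taking the counted pairs of the class together, 195 pairs of 216 reactions, a barrier's move has a median size of 4.7 kcal/mol, a gap's move one of 0.5 kcal/mol, and eight of ten gaps move by no more than 1.1 kcal/mol; of the 136 pairs whose gap is called in electronic energy, the order in free energy is the same in 125, the reverse in none and too close to call in 11; the count takes in this pair too. For a further pair of this class, take the gap in electronic energy as the estimate of the gap in free energy, usually to within 1.1 kcal/mol; the barriers themselves move at least twice as far: 4.7 kcal/mol in the median against 0.5 kcal/mol; these numbers are on the change of the kind of energy alone, not on how true the harmonic treatment is. With 0.7 kcal/mol, the move of this pair's gap lies within the allowance of 1.1 kcal/mol; the pair's order holds: the cyanomethyl member has the lower barrier in electronic energy and in free energy.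

How often such an estimate holds was counted on some computed cases of the class; for further cases it may hold less often.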